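`C[Si-:7](C)[S@H+:4]C1(c2cccc(Cl)c2)CC1`

Reading the drawing: two methyl groups sit on Si7, and S4 carries H4 plus one carbon of a cyclopropane ring; that carbon also bears a meta-chlorophenyl group. The step as drawn: `C[Si-:7](C)[S@H+:4]C1(c2cccc(Cl)c2)CC1>>C[SiH:7](C)[S:4]C1(c2cccc(Cl)c2)CC1`. As drawn, from left to right, this step is a shift of a hydrogen from sulfur to silicon in the Lewis adduct of a silylene with a single thiol molecule, the second half of the insertion into the S-H bond, computed in the gas phase. In the reactant Si7 is bonded to the two methyl carbons and S4, with a formal negative charge on Si7; S4 is bonded to Si7, H4 and the ring carbon, with a formal positive charge on S4. H4 is the atom that changes partner. It passes from S4 to Si7: the S4-H4 bond breaks and the Si7-H4 bond forms. In the product both formal charges are gone. Si7 is bonded there to the two methyl carbons, S4 and H4. S4 is bonded to Si7 and the ring carbon. The product is a neutral sulfide with silicon on one side and the cyclopropyl carbon on the other. As its zero a barrier has the reactant at its lowest located minimum; barriers are told in electronic energy, at B3LYP-D3(BJ)/def2-SVP; no structure was relaxed in a solvent model: each such model acts on the gas-phase geometries as they are. The barrier of this step is 10.5 kcal/mol in the gas phase, 13.9 kcal/mol in a conductor-like polarizable continuum model of acetonitrile: a change of +3.4 kcal/mol. Among the steps counted for the class, 141 in all, the same change of medium shifts the barrier by +3.7 kcal/mol in the median, and by +2.8 kcal/mol to +4.6 kcal/mol in eight of ten; this step, itself counted, lies within that span. If a further step of this class is in question, its barrier in the gas phase plus 3.7 kcal/mol stands for the one in the conductor-like model of acetonitrile; the margin that goes with the estimate is 0.9 kcal/mol, the span's greatest distance from the median; the margin takes up the spread of the shift: how near a continuum model comes to a real solvent is another matter. On the present step 10.5 kcal/mol plus 3.7 kcal/mol comes out at 14.2 kcal/mol; the barrier computed in the conductor-like model of acetonitrile is 13.9 kcal/mol, so that 0.3 kcal/mol lies between the two, inside the margin; with nothing added the gap would be 3.4 kcal/mol.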